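Student: When someone quotes "the barrier" for `CC(=O)c1ccc([C:4]([N-:6][N+:8]#[C:2]C)=[O:7])cc1>>CC(=O)c1ccc(-[c:4]2[n:6][n:8][c:2](C)[o:7]2)cc1`, which number do they mean?

Tutor: Begin with the bonds. C2-O7 has to be made, and the drawing holds no bond that breaks. On the left, O7 is the carbonyl oxygen on C4, and C4 carries N6, which bears the formal negative charge. N6 is joined to N8, which bears the formal positive charge, and N8 is triply bonded to C2, the carbon with the methyl group. As the ends of this chain meet, C4-O7 drops to a single bond, C2-N8 drops to a double bond and N6-C4 rises to a double bond. The product carries a five-membered ring, and the acetyl group on the benzene ring stands unchanged in the drawing. The step drawn here, read from left to right, is a ring closure of an N-acyl nitrile imine to a 1,3,4-oxadiazole.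

So what is open? How high does the saddle point stand above the reactant? Does that height change with the kind of energy one counts? Does it change with the level of theory, on the very same geometries? And what does a continuum solvent do to it?

We need a convention for all the figures that come. Barriers are counted from the reactant at its lowest located minimum; unless something else is named they are given in electronic energy, in the gas phase, at ωB97M-V/def2-TZVP//B3LYP-D3(BJ)/def2-SVP. On that footing, the ring closure has a barrier of 5.2 kcal/mol in electronic energy above the reactant at its lowest located minimum at ωB97M-V/def2-TZVP//B3LYP-D3(BJ)/def2-SVP in the gas phase. Every other figure here belongs to this one saddle point.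

Now walk through the kinds of energy, one at a time. With the zero-point term included, the step shows a barrier of 4.7 kcal/mol in electronic energy with zero-point energy above the reactant at its lowest located minimum at ωB97M-V/def2-TZVP//B3LYP-D3(BJ)/def2-SVP in the gas phase. Counted as enthalpy, it shows a barrier of 4.1 kcal/mol in enthalpy above the reactant at its lowest located minimum at ωB97M-V/def2-TZVP//B3LYP-D3(BJ)/def2-SVP in the gas phase. Counted as free energy with harmonic modes, it shows a barrier of 5.8 kcal/mol in free energy (harmonic, 1 atm) above the reactant at its lowest located minimum at ωB97M-V/def2-TZVP//B3LYP-D3(BJ)/def2-SVP in the gas phase. Treating the low modes after Grimme gives a barrier of 5.3 kcal/mol in free energy (low modes after Grimme, 1 atm) above the reactant at its lowest located minimum at ωB97M-V/def2-TZVP//B3LYP-D3(BJ)/def2-SVP in the gas phase.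

One choice remains. The standard state of a free energy for a dissolved species is a reference condition of fixed concentration, shared by every species in the balance. With that reference, the harmonic treatment gives a barrier of 5.8 kcal/mol in free energy (harmonic, 1 M) above the reactant at its lowest located minimum at ωB97M-V/def2-TZVP//B3LYP-D3(BJ)/def2-SVP in the gas phase. The Grimme treatment gives a barrier of 5.3 kcal/mol in free energy (low modes after Grimme, 1 M) above the reactant at its lowest located minimum at ωB97M-V/def2-TZVP//B3LYP-D3(BJ)/def2-SVP in the gas phase.

The walk can be repeated with the energies of the optimisation itself. There, going from electronic energy to enthalpy at B3LYP-D3(BJ)/def2-SVP in the gas phase lowers the barrier, counted from the reactant at its lowest located minimum, by 1.1 kcal/mol. For the free energy, going from electronic energy to free energy (harmonic, 1 M) at B3LYP-D3(BJ)/def2-SVP in the gas phase moves the barrier, counted from the reactant at its lowest located minimum, by 0.6 kcal/mol, which counts as about the same.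

What happens if the geometries stay and the method changes? With the saddle point and the minima on both sides kept as optimised at B3LYP-D3(BJ)/def2-SVP, the barrier in electronic energy above the reactant at its lowest located minimum in the gas phase comes to 7.1 kcal/mol at B3LYP-D3(BJ)/def2-SVP, 8.4 kcal/mol at M06-2X/def2-TZVP, 6.6 kcal/mol at ωB97X-D/6-311+G(d,p) and 5.2 kcal/mol at ωB97M-V/def2-TZVP. Taking the methods singly, set against B3LYP-D3(BJ)/def2-SVP, M06-2X/def2-TZVP//B3LYP-D3(BJ)/def2-SVP raises the barrier, counted from the reactant at its lowest located minimum, by 1.3 kcal/mol, both in electronic energy in the gas phase. For the remaining comparison, set against B3LYP-D3(BJ)/def2-SVP, ωB97X-D/6-311+G(d,p)//B3LYP-D3(BJ)/def2-SVP moves the barrier, counted from the reactant at its lowest located minimum, by 0.5 kcal/mol, which counts as about the same, both in electronic energy in the gas phase.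

The continuum models come last, in two pairs. The first pair treats one solvent: going from the gas phase to a conductor-like polarizable continuum model of acetonitrile at B3LYP-D3(BJ)/def2-SVP, in electronic energy, raises the barrier, counted from the reactant at its lowest located minimum, by 1.5 kcal/mol, and going from the gas phase to the SMD (solvation model based on density) continuum model of acetonitrile at B3LYP-D3(BJ)/def2-SVP, in electronic energy, raises the barrier, counted from the reactant at its lowest located minimum, by 1.6 kcal/mol. The second pair treats the other: going from the gas phase to a conductor-like polarizable continuum model of toluene at B3LYP-D3(BJ)/def2-SVP, in electronic energy, moves the barrier, counted from the reactant at its lowest located minimum, by 0.8 kcal/mol, which counts as about the same, and going from the gas phase to the SMD (solvation model based on density) continuum model of toluene at B3LYP-D3(BJ)/def2-SVP, in electronic energy, raises the barrier, counted from the reactant at its lowest located minimum, by 1.4 kcal/mol.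

And where does the step lead? The step has a reaction energy in electronic energy between the minima at the two ends of the path at B3LYP-D3(BJ)/def2-SVP in the gas phase that comes to -31.6 kcal/mol. It also has a reaction energy in electronic energy between the minima at the two ends of the path at ωB97M-V/def2-TZVP//B3LYP-D3(BJ)/def2-SVP in the gas phase that comes to -39.7 kcal/mol.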